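`[Ni:1]([CH2:2][CH2:3]c1c2c(n(nn2)CC(C)C)ccc1)(<-[P:4](c1c(-c2ccccc2)cccc1)(C(C)(C)C)C(C)(C)C)[Br:6]`

On both sides of the step, Ni1 stays bonded to P4 and to Br6, and C3 keeps its benzotriazole ring, which carries an isobutyl group on a ring nitrogen. The change runs as follows: `[Ni:1]([CH2:2][CH2:3]c1c2c(n(nn2)CC(C)C)ccc1)(<-[P:4](c1c(-c2ccccc2)cccc1)(C(C)(C)C)C(C)(C)C)[Br:6]>>[NiH:1]<-1(<-[P:4](c2ccccc2-c2ccccc2)(C(C)(C)C)C(C)(C)C)([Br:6])<-[CH:3](=[CH2:2]1)c1cccc2n(nnc21)CC(C)C`. The step is the loss of a beta hydrogen from a nickel alkyl to the metal. In the drawing of the start, the alkyl chain reaches the metal through C2, with C3 as its next carbon and H3 on C3. At the start Ni1 bears a biphenylyl di-tert-butylphosphine and bromide. The source of both energies and geometries is OrbMol v2 (a neural network potential). By the drawing, Ni1-H3 forms, and C3-H3 breaks; C3 joins Ni1 as part of the bound alkene. Carbon C2 ends as the terminal methylene of that alkene, and the benzotriazole ring sits on its other carbon.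

The drawing leaves some matters open. Does the metal already touch H3 before the step begins? The drawing leaves it out, but at the start H3 and C3 are already held by Ni1, an agostic contact. Which groups stand opposite one another on Ni1, and were other arrangements examined? At the start C2 stands across Ni1 from P4, at the end the former H3 from Br6; rearranged forms were not examined.

How far does H3 stand from the metal along the path? Ni1-H3 is 1.65 Å in the starting form, 1.44 Å at the top of the barrier and 1.44 Å in the final form. How long is the breaking bond before the step starts? In the starting form C3-H3 stands at 1.21 Å. The saddle-point length of C3-H3 is left out, as the method fixes it less well. How far does the metal stand from the carbon it will hold side-on? In the starting form Ni1-C3 comes to 2.15 Å. What happens to the bond from the metal to the chain? In the starting form Ni1-C2 is 1.89 Å, at the top of the barrier 2.04 Å. What does the chain do as it turns into an alkene? C2-C3 is 1.39 Å at the top of the barrier, against 1.47 Å in the starting form and 1.36 Å in the final form. What do the ligands do meanwhile? At the top of the barrier Ni1-P4 stands at 2.23 Å; it is 2.33 Å in the starting form and 2.16 Å in the final form. Ni1-Br6 moves from 2.32 Å in the starting form to 2.37 Å at the top of the barrier and to 2.40 Å in the final form.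

OrbMol v2 imitates ωB97M-V/def2-TZVPD, and a small network trained at that level on like steps corrected the electronic energies. What spin state does the complex take? The complex was taken as a singlet throughout. The scale is gas-phase electronic energy, from the first minimum, if nothing else is said. The path crosses a saddle point 4.4 kcal/mol above the start in electronic energy. The barrier is that of a single initial conformer. The second minimum sits 3.3 kcal/mol above the first in electronic energy. Does the barrier survive on the way back? One barrier of the step, forward or back, lies near the method's error. Zero-point energy is not part of the electronic energies, while a hydrogen moves in this step. The reverse barrier stays below one kcal/mol once zero-point energy is added. Thermal terms come from the uncorrected potential. With them, this step carries a free energy barrier of 3.9 kcal/mol at 298 K and one atmosphere (Grimme's treatment of low modes). In free energy at 298 K the end lies at 2.8 kcal/mol against the start.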